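What sits on the reacting atoms? The drawing settles that much: `C/[N+:6]([CH2-:1])=[CH:8]\c1ccccc1.FC(F)[C:7]#[CH:4]>>C[N:6]1[CH2:1][CH:4]=[C:7](C(F)F)[C@H:8]1c1ccccc1`. In the first reactant N6 carries a methyl group and two carbons: C1, a methylene end, and C8, which bears the aromatic ring. In the alkyne C4 carries a hydrogen and C7 the difluoromethyl group. Two bonds form, C8-C7 and C1-C4, and the product is a ring of five atoms. The second member differs in one place: `[CH2-:1]/[N+:6](C)=[CH:8]/c1ccc([N+](=O)[O-])cc1` has a 4-nitrophenyl group on C8 where the first has phenyl. That group stands on an atom that gains a bond, and its nitro group sits at the opposite end of the ring. The alkyne stays the same.

What should such a ring do? From the structures one would expect it to draw electron density out of the reactant and into the nitro group. The forecaster reasoned that both ends of that reactant would then be weaker nucleophiles. It argued that the alkyne would be too weakly electron-poor to be matched by such a partner. The forecaster expected a further small penalty for the 4-nitrophenyl member, as conjugation would be lost at C8. The forecaster expected the phenyl member to have the lower barrier, and it guessed a size for the gap.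

What follows is electronic energy at ωB97M-V/def2-TZVP on geometries from B3LYP-D3(BJ)/def2-SVP in the gas phase, with each barrier counted from the separated molecules, wherever nothing else is named. The blind forecast that the phenyl member would have the lower barrier holds: the barrier in electronic energy above the separated molecules at ωB97M-V/def2-TZVP//B3LYP-D3(BJ)/def2-SVP in the gas phase for the phenyl member, -5.9 kcal/mol, is lower than that for the 4-nitrophenyl member, -3.8 kcal/mol. On the size of the gap, the blind forecast of 2.0 kcal/mol for the gap by which the phenyl member would lie below the other, both barriers taken in electronic energy above the separated molecules at ωB97M-V/def2-TZVP//B3LYP-D3(BJ)/def2-SVP in the gas phase, came out 0.1 kcal/mol too small, which counts as a hit. What, then, separates the two members in energy? The barrier in electronic energy above the separated molecules at ωB97M-V/def2-TZVP//B3LYP-D3(BJ)/def2-SVP in the gas phase of the 4-nitrophenyl member lies 2.1 kcal/mol above that of the phenyl member.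

What has to be known next is the geometry at the transition state. The group stands on C8. What length does the bond forming at that atom have? C8-C7 at the transition state of the 4-nitrophenyl member, 2.57 Å, is shorter than that bond at the transition state of the phenyl member, 2.61 Å. And C1-C4, at the opposite end of the reactant? C1-C4 at the transition state of the 4-nitrophenyl member, 2.41 Å, is shorter than that bond at the transition state of the phenyl member, 2.50 Å. Within each member the two distances also stand side by side: C8-C7 at the transition state of the phenyl member, 2.61 Å, is longer than C1-C4, 2.50 Å, and C8-C7 at the transition state of the 4-nitrophenyl member, 2.57 Å, is longer than C1-C4, 2.41 Å.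

Next come the charges. The bond orders are of Wiberg's kind, in the IAO basis and the charges are IAO charges, at B3LYP-D3(BJ)/def2-SVP. How far along the path does the saddle point stand? The transition state is early in both members. Three of the reacting carbons need one look only: the two members are about the same in the charge on C8, the charge on C7 and the charge on C4, all at the transition state. The methylene end remains to be checked: the charge on C1 at the transition state of the 4-nitrophenyl member, -0.25 e, is more positive than that at the transition state of the phenyl member, -0.29 e. Where does the step end? The reaction energy in electronic energy between the separate, relaxed molecules of the two sides at ωB97M-V/def2-TZVP//B3LYP-D3(BJ)/def2-SVP in the gas phase for the 4-nitrophenyl member, -92.8 kcal/mol, is higher than that for the phenyl member, -95.8 kcal/mol. A final check on the barrier remains: the barrier in electronic energy above the separated molecules at B3LYP-D3(BJ)/def2-SVP in the gas phase for the 4-nitrophenyl member, -5.9 kcal/mol, is higher than that for the phenyl member, -8.2 kcal/mol.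

Does the C1-C4 distance at the transition state go along with the barrier in this pair?

In this pair the lower barrier in electronic energy above the separated molecules at ωB97M-V/def2-TZVP//B3LYP-D3(BJ)/def2-SVP in the gas phase goes with the longer C1-C4 distance at the transition state.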